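Groups first, straight off the drawing: in `N#C[C:3](=[CH2:5])[CH-:1][N+:2]#[C:6]c1ccc(Br)cc1>>N#C[C:3]1=[CH:1][N:2]=[C:6](c2ccc(Br)cc2)[CH2:5]1`, a cyano group sits on C3 and a bromophenyl ring, bromine para, sits on C6. The step drawn here, read from left to right, is a 1,5-electrocyclisation of a C-vinyl nitrile ylide. The reactant is a single open-chain molecule carrying two opposite formal charges. C1 has one hydrogen and the formal negative charge, and it is bonded to C3 on one side and to N2 on the other. N2 has the formal positive charge and a triple bond to C6. C5 is a bare methylene end, doubly bonded to C3. The product is a neutral molecule built on a five-membered ring with one nitrogen in it. C6-C5 is the one new bond, and it joins the aryl-bearing carbon to the methylene end. No bond breaks outright. C3-C5 drops to a single bond, and C1-C3 rises to a double bond. C6-N2, drawn triple in the reactant, is drawn double in the product. C6 now has three neighbours: N2, C5 and the aryl ring. C5 is now a saturated ring carbon, still with its two hydrogens. N2 ends up as a neutral imine nitrogen. One set of geometries, optimised at B3LYP-D3(BJ)/def2-SVP, serves both levels; each reaction energy is taken between the reactant and the product, each at its lowest located minimum; electronic energies in the gas phase are used throughout. This step's reaction energy reads -46.4 kcal/mol at B3LYP-D3(BJ)/def2-SVP and -53.4 kcal/mol at ωB97M-V/def2-TZVP, a shift of -7.0 kcal/mol. Among the 145 steps counted for this class, the shift has its median at -8.9 kcal/mol; -9.8 kcal/mol to -7.4 kcal/mol holds eight of ten; this step, one of those counted, lies over that span. Given a further step of the class, its reaction energy at B3LYP-D3(BJ)/def2-SVP less 8.9 kcal/mol stands for the one at ωB97M-V/def2-TZVP, usually to within 1.5 kcal/mol (how far that span reaches from its median); it is the shift's spread that the margin measures: how near either level comes to the true value is another matter. Applied to this step, the rule turns -46.4 kcal/mol into -55.3 kcal/mol (less 8.9 kcal/mol); the value computed at ωB97M-V/def2-TZVP is -53.4 kcal/mol, a gap of 1.9 kcal/mol, outside the margin; taken over unchanged, the value at B3LYP-D3(BJ)/def2-SVP would lie 7.0 kcal/mol from the one at ωB97M-V/def2-TZVP.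

How often such an estimate holds was counted on some computed cases of the class; for further cases it may hold less often.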